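`C[C@]1(CO)[O:5][CH2:3]1`

Which bonds have to be made and broken, among H3a, H3b, C3 and O5, in `C[C@]1(CO)[O:5][CH2:3]1>>C[C@]1(CO)[O+:5]=[C-:3]1.[H][H]`? This step is classed by the bonds that change in it: a hydrogen-hydrogen bond forms, two carbon-hydrogen bonds break and a carbon-oxygen single bond becomes a double bond; the other members are steps that start from one molecule, taken from two public data sets and computed anew, that share this pattern. Membership goes by the changing bonds and by which of them share an atom, not by what else the molecule bears; the largest member has 8 non-hydrogen atoms.

Now read the step off the drawing with me. The reactant is an epoxide, a three-membered ring of one oxygen and two carbons. What do you find at its atoms? O5 is the ring oxygen. C3 is the ring methylene carbon: it is bonded to O5 and to the other ring carbon, and it carries H3a and H3b. That other ring carbon is bonded to O5 as well, and it carries a methyl group and a hydroxymethyl group, which gives it no hydrogen of its own. Where do the reacting hydrogens stand, then? You find both on the same carbon. C3-H3a breaks, C3-H3b breaks, and H3a-H3b forms between those two hydrogens, which makes one molecule into two. What do you look for at the saddle point? C3, H3a and H3b form a ring there, and O5 lies outside it. And what is new in the products? One is molecular hydrogen. In the other, C3-O5 rises to a double bond, C3 bears no hydrogen and a formal negative charge, and O5 bears a formal positive charge, with the molecule as a whole neutral.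

The two barriers told here count from the minimum at the reactant end of the path; in this class one molecule passes through the saddle point; all at B3LYP-D3(BJ)/def2-SVP, geometries and harmonic frequencies too, as an ideal gas at 298.15 K and 1 atm. To the electronic barrier are added the changes in zero-point energy and thermal enthalpy and the entropy term, which is minus the temperature times the change in entropy. For this step the calculation gives 94.0 kcal/mol in electronic energy and 87.2 kcal/mol in free energy: its correction is -6.8 kcal/mol. Taken alone the entropy term amounts to -0.4 kcal/mol; with one molecule, translation is kept and rotation nearly so, and what changes is vibration. In the 64 steps counted for this class the median correction is -6.5 kcal/mol, four in five from -7.2 kcal/mol to -6.1 kcal/mol; this step's correction lies inside that range. For a further step of the class: its electronic barrier less 6.5 kcal/mol, margin 0.7 kcal/mol: enough in at least four of five counted steps. The rule's answer for this step is 87.5 kcal/mol, the calculated barrier 87.2 kcal/mol; they part by 0.3 kcal/mol: inside the margin.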